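`C[C:1]#[N+:9][S-:7].CS[CH:2]=[CH2:8]>>CS[C@@H:2]1[S:7][N:9]=[C:1](C)[CH2:8]1`

`Fc1ccccc1[C:1]#[N+:9][S-:7].CS[CH:2]=[CH2:8]>>CS[C@H:2]1[S:7][N:9]=[C:1](c2ccccc2F)[CH2:8]1`

Taken from left to right as drawn, each of the two reactions is a 1,3-dipolar cycloaddition of a nitrile sulfide to an alkene.

The single change between the two reactions is the group on C1: methyl in the methyl member, 2-fluorophenyl in the 2-fluorophenyl member. The left-hand side of each reaction holds two molecules. One is the nitrile sulfide, whose chain runs from C1 through N9 to S7, with a triple bond C1-N9, a formal positive charge on N9 and a formal negative charge on S7. The other is an alkene with a double bond C8-C2 and a methylsulfanyl group on C2. The right-hand side holds one molecule, with a five-membered ring and no formal charges. Around the ring stand C1, C8, C2, S7 and N9. Two bonds form, C1-C8 and S7-C2. No bond is gone outright: C1-N9 is drawn double on the right-hand side, and C8-C2 drops to a single bond. The changed group sits directly on C1, an atom whose bonds change, on both sides: on the left at the carbon end of the nitrile sulfide, on the right on the ring carbon that carries the new bond to C8 and the double bond to N9. In the 2-fluorophenyl group the fluorine stands on the phenyl ring carbon adjacent to the one bonded to C1.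

Right-hand side less left-hand side, taken between the separate, relaxed molecules of the two sides: that is either member's reaction energy; the four reaction energies are electronic energies, computed for the gas phase; a difference of 1.0 kcal/mol or less is too close to call; above that, the lower reaction energy is the more negative or less positive one; reactants and products keep the structures optimised at B3LYP-D3(BJ)/def2-SVP, at whichever level their energy is computed.

At B3LYP-D3(BJ)/def2-SVP the reaction energy of the methyl member is -45.5 kcal/mol and that of the 2-fluorophenyl member -45.1 kcal/mol; with a difference of 0.4 kcal/mol no lower member is named.

The reaction energies at B3LYP-D3(BJ)/def2-TZVP are -42.2 kcal/mol (the methyl member) and -40.9 kcal/mol (the 2-fluorophenyl member); the two differ by 1.3 kcal/mol, with the methyl member the lower.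

The difference, the 2-fluorophenyl member's reaction energy less the methyl member's, is itself a reaction energy: that of a formal exchange, the 2-fluorophenyl member's reaction run forwards and the methyl member's run backwards.

The step from B3LYP-D3(BJ)/def2-SVP to B3LYP-D3(BJ)/def2-TZVP changes the reaction energy of the methyl member by +3.3 kcal/mol and that of the 2-fluorophenyl member by +4.2 kcal/mol; the difference reads +0.4 kcal/mol at B3LYP-D3(BJ)/def2-SVP and +1.3 kcal/mol at B3LYP-D3(BJ)/def2-TZVP and so changes by 0.9 kcal/mol.

The count for this class covers 1,131 pairs built from 621 reactions: the median shift of a reaction energy is 3.6 kcal/mol in size, the median change of a difference 0.5 kcal/mol; eight in ten differences change by 1.1 kcal/mol or less; of 879 pairs with a lower member at B3LYP-D3(BJ)/def2-SVP, that member is still the lower at B3LYP-D3(BJ)/def2-TZVP in 820, the other one in none, and the call is too close in 59; the pairs counted for the class include this pair.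

For one more pair from the class, no correction is applied: the difference at B3LYP-D3(BJ)/def2-SVP is taken over at B3LYP-D3(BJ)/def2-TZVP, and eight times out of ten that misses by 1.1 kcal/mol or less; the ranking is kept in 820 of 879 ranked pairs; single reaction energies are shifted at least twice as much, 3.6 kcal/mol against 0.5 kcal/mol in the median; the accuracy of either level is not what these counts test.

Carried over unchanged, this pair's difference would be off by 0.9 kcal/mol, within the 1.1 kcal/mol allowed; at B3LYP-D3(BJ)/def2-SVP no lower member can be named, while at B3LYP-D3(BJ)/def2-TZVP the methyl member lies lower.

How often such an estimate holds was counted on some computed cases of the class; for further cases it may hold less often.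

B3LYP-D3(BJ)/def2-TZVP puts the reaction energies too high: on the same geometries ωB97M-V/def2-TZVP gives -51.7 kcal/mol for the methyl member and -52.2 kcal/mol for the 2-fluorophenyl member. By those values the two reaction energies are too close to rank.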